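What does this four-membered ring with a formyl group do when it opens, and how high is the barrier to that opening?

Let us begin with the reaction as drawn, `O=C[C@H:5]1[CH2:9][CH:6]=[N:2]1>>O=C/[CH:5]=[N:2]\[CH:6]=[CH2:9]`, and with what stands on its reacting atoms. As drawn, from left to right, this step is a four-electron ring opening of a 1-azetine. The reactant, `O=C[C@H:5]1[CH2:9][CH:6]=[N:2]1`, holds one ring of four atoms, which run N2, C5, C9, C6 around the ring and back to N2. All four of these atoms take part in the change. C5 is the stereocentre of the molecule: it carries the formyl group and one hydrogen, and it is bonded to N2 on one side and to C9 on the other. C9 is a methylene carbon with two hydrogens, joined by single bonds to C5 and C6. C6 carries one hydrogen and is joined to N2 by the double bond of the ring. N2 bears neither a hydrogen nor a substituent. The carbon-oxygen double bond of the formyl group is no part of the ring, and it is drawn the same way on both sides of the arrow.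

Now for the bonds. C9-C5 breaks, and that opens the ring. C9-C6 rises to a double bond. N2-C5 rises to a double bond. C6-N2 drops to a single bond. The product, `[CH2:9]=[CH:6]/[N:2]=[CH:5]\C=O`, is an open chain: C5 keeps its formyl group and its hydrogen, is now an imine carbon and is no longer a stereocentre, while C6 and C9 make up a vinyl group on N2, with C9 as its terminal methylene.

On geometries from B3LYP-D3(BJ)/def2-SVP throughout: electronic energies in the gas phase, with barriers from the reactant at its lowest located minimum. This step's barrier is 26.6 kcal/mol at B3LYP/def2-SVP and 26.1 kcal/mol at B3LYP-D3(BJ)/def2-SVP: it moves by -0.5 kcal/mol. For that change the class's median is -0.3 kcal/mol over 328 steps computed alike; eight of ten lie between -1.3 kcal/mol and +0.3 kcal/mol; this step lies inside that span. A small median move, -0.3 kcal/mol: on a next step of this class computed alike allow for 1.0 kcal/mol around the barrier at B3LYP/def2-SVP with the median added: so near the sum came to the barrier at B3LYP-D3(BJ)/def2-SVP in eight of ten or more of these steps. Tried on this step: 26.3 kcal/mol expected, 26.1 kcal/mol found at B3LYP-D3(BJ)/def2-SVP: off by 0.2 kcal/mol, inside the allowance.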